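The forecaster could see the structures, the bonds that change, the level and the medium, and what was asked. It could see no number from the calculation. The step as drawn:

`O(c1ccc(c2c1[n:2]cc(OC)c2O)OC)C.C[CH2:7][Br:4]>>COc1ccc(c2c1c(c(c[n+:2]2[CH2:7]C)OC)O)OC.[Br-:4]`

Reading the drawing: the substrate has two fused six-membered rings carrying three methoxy groups and one hydroxyl group, and N2 is its only ring nitrogen. C7 is the methylene carbon of the bromoethane, it bears Br4, and a methyl group sits on it. N2-C7 forms and C7-Br4 breaks, so two neutral reactants give a cation and a bromide ion.

As drawn, the step is a substitution of halide by the ring nitrogen of a pyridine-type heteroarene.

The forecaster reasoned that separating charge between two neutral partners should be paid for in the barrier. It reasoned that the three methoxy groups and the hydroxyl group should make N2 a better nucleophile and should ease the barrier. The forecaster thought that the methoxy group on the carbon next to the ring fusion would obstruct the approach to N2. The forecaster thought that the methyl group on C7 would add a further penalty. The forecaster judged that these two penalties would outweigh the help from the donating groups. For the geometry, it reasoned that the transition state should carry much of the developing ion pair. The forecaster pictured a late saddle point with C7-Br4 strongly stretched and N2-C7 fairly short.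

Now the calculation.

OrbMol v2 (a neural network potential) gave both energies and geometries.

The scale is gas-phase free energy (298 K and 1 atm, low modes treated after Grimme), from the complex of the two partners, where nothing else is named.

For this step the calculation returns a 34.1 kcal/mol barrier. The barrier is that of a single starting conformer.

The blind guess of 29.0 kcal/mol for the barrier lay 5.1 kcal/mol too low.

Next, the two changing bonds themselves. Bond orders (Wiberg) and charges were taken from GFN2-xTB. The optimised structure carries N2-C7 with a bond order of 0.37 at the saddle beside C7-Br4 with a bond order of 0.48.

Now the lengths, with the breaking bond taken up to begin with. The bromoethane side has C7-Br4 of length 1.96 Å at the path's start. Opposite that stands C7-Br4 at 2.60 Å at the transition state.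

The forecast of 2.55 Å for C7-Br4 turned out 0.05 Å too short.

On to the new bond. The cation has an N2-C7 distance of 1.48 Å at the product end of the path. Set against it is N2-C7 at 1.97 Å at the saddle.

The guess of 2.05 Å for N2-C7 ended up 0.08 Å too long. The potential imitates ωB97M-V/def2-TZVPD.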